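`FC(F)(F)[C:2]#[CH:1].C[S:8][OH:6]`

Here are the bonds you have to make and break: C1-H6 and C2-S8 form, and O6-H6 breaks, in `FC(F)(F)[C:2]#[CH:1].C[S:8][OH:6]>>C[S@@:8]([C:2](C(F)(F)F)=[CH2:1])=[O:6]`. As drawn, from left to right, this step is a syn addition of a sulfenic acid to an alkyne over five centres, giving the vinyl sulfoxide. What are the molecules? On the left you have the alkyne `[CH:1]#[C:2]C(F)(F)F`, where C1 is the terminal carbon with its one hydrogen and C2 bears the trifluoromethyl group. Its partner is the sulfenic acid `C[S:8][OH:6]`, with a methyl group on S8, and S8 joined to O6, which holds H6. On the right stands one molecule, the vinyl sulfoxide `[CH2:1]=[C:2]([S@:8](C)=[O:6])C(F)(F)F`. What sits at the reacting atoms now? C1 is a methylene end, carrying the former H6 beside its original hydrogen, and C1-C2, a triple bond on the left, is a double bond here. S8 has three neighbours, the methyl carbon, C2 and O6, with the sulfur-oxygen link drawn double, and you see it drawn as a stereocentre. One set of geometries, optimised at B3LYP-D3(BJ)/def2-SVP, serves both levels; a reaction energy is the difference between the separate, relaxed molecules of the two sides; electronic energies in the gas phase are used throughout. At B3LYP/def2-SVP this step's reaction energy is -25.7 kcal/mol; at B3LYP-D3(BJ)/def2-SVP it is -32.0 kcal/mol, a shift of -6.3 kcal/mol. Over 289 counted steps of this class, the shift has its median at -7.2 kcal/mol; -9.7 kcal/mol to -5.6 kcal/mol holds eight of ten; this step, one of those counted, lies inside that span. For a further step of this class, take 7.2 kcal/mol off the value at B3LYP/def2-SVP, and the result estimates that step's reaction energy at B3LYP-D3(BJ)/def2-SVP, usually to within 2.5 kcal/mol, as far as that span reaches from the median; the margin tells how well the one level can stand in for the other in this class, not how accurate either is. Applied to this step, the rule turns -25.7 kcal/mol into -32.9 kcal/mol (less 7.2 kcal/mol), where B3LYP-D3(BJ)/def2-SVP gives -32.0 kcal/mol, a gap of 0.9 kcal/mol, inside the margin.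

How often such an estimate holds was counted on some computed cases of the class; for further cases it may hold less often.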